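`C1CCC(C[C:5]2([Cl:6])[N:2]=[N:1]2)C1>>C1CCC(C[C:5][Cl:6])C1.[N:2]#[N:1]`

`FC(F)(F)OC[C:5]1([Cl:6])[N:2]=[N:1]1>>FC(F)(F)OC[C:5][Cl:6].[N:2]#[N:1]`

Taken from left to right as drawn, the one reaction is a loss of dinitrogen from a diazirine to a carbene and so is the other.

Same in both: one molecule on the left-hand side, two on the right-hand side, and one of those two is dinitrogen. Each left-hand side holds a three-membered diazirine ring. Its ring atoms are C5, N1 and N2, with a double bond between the two nitrogens; C5 also carries the chlorine Cl6 and a methylene carbon. Each right-hand side pairs dinitrogen with a carbene, whose carbon C5 has two bonds, one to Cl6 and one to that methylene carbon. For both reactions, C5-N2 and C5-N1 break, which opens the ring and separates N1 and N2 from C5. N2-N1 rises to a triple bond. No bond appears between atoms that are unbonded on the left-hand side. The one group that differs hangs on the methylene carbon. In the cyclopentyl member it is a cyclopentyl ring, joined through a ring carbon; in the trifluoromethoxy member it is a trifluoromethoxy group, joined through its oxygen. On each side of each reaction the group sits in that same place: one atom away from C5, with the methylene carbon between them, and none of its own bonds changes.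

Both reaction energies are defined alike: the difference between the separate, relaxed molecules of the two sides, with the left-hand side subtracted; neither the kind of energy nor the medium changes: each number is an electronic reaction energy in the gas phase; two reaction energies within 1.0 kcal/mol of each other are too close to call; otherwise the more negative one is named as the lower; the structures of reactants and products were optimised once, at B3LYP-D3(BJ)/def2-SVP, and both levels use them.

At B3LYP/def2-SVP the cyclopentyl member shows a reaction energy of 11.9 kcal/mol, the trifluoromethoxy member one of 8.8 kcal/mol, so that the trifluoromethoxy member lies 3.1 kcal/mol lower.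

At B3LYP-D3(BJ)/def2-SVP, 15.2 kcal/mol is computed as the reaction energy of the cyclopentyl member, 11.7 kcal/mol as that of the trifluoromethoxy member: the trifluoromethoxy member is lower in reaction energy by 3.5 kcal/mol.

On paper, the trifluoromethoxy member's reaction forwards and the cyclopentyl member's backwards add up to an exchange, whose energy is the trifluoromethoxy member's reaction energy less the cyclopentyl member's.

The step from B3LYP/def2-SVP to B3LYP-D3(BJ)/def2-SVP changes the reaction energy of the cyclopentyl member by +3.3 kcal/mol and that of the trifluoromethoxy member by +2.9 kcal/mol; that takes the difference from -3.1 kcal/mol to -3.5 kcal/mol: a change of 0.4 kcal/mol.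

The count for this class covers 102 pairs built from 78 reactions: signs aside, the median is 2.9 kcal/mol for a reaction energy's shift and 0.4 kcal/mol for a difference's change, and 1.3 kcal/mol bounds the change in eight pairs out of ten; for the 71 pairs that can be ranked at B3LYP/def2-SVP, the ranking at B3LYP-D3(BJ)/def2-SVP is the same in 55, reversed in 1 and too close to call in 15; this pair is part of that count.

Looking ahead to the next pair of this class, the difference at B3LYP-D3(BJ)/def2-SVP can be put equal to the one at B3LYP/def2-SVP, a rule that is off by 1.3 kcal/mol or less eight times out of ten; the lower member stays the lower in 55 of 71 pairs that can be ranked; single reaction energies are shifted at least twice as much, 2.9 kcal/mol against 0.4 kcal/mol in the median; the accuracy of either level is not what these counts test.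

This pair: a change of 0.4 kcal/mol in the difference, within the 1.3 kcal/mol that covers eight pairs in ten; at B3LYP/def2-SVP as at B3LYP-D3(BJ)/def2-SVP, the lower reaction energy belongs to the trifluoromethoxy member.

How often such an estimate holds was counted on some computed cases of the class; for further cases it may hold less often.

On the same geometries the more reliable ωB97M-V/def2-TZVP gives reaction energies of +9.5 kcal/mol for the cyclopentyl member and +5.5 kcal/mol for the trifluoromethoxy member.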